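`COC[C:9]#[N+:4][CH-:1][C:5]1=[C:3]([CH3:6])CCC1>>COC/[CH:9]=[N:4]/[CH:1]=[C:5]1/CCC[C:3]1=[CH2:6]`

`CCC[C:9]#[N+:4][CH-:1][C:5]1=[C:3]([CH3:6])CCC1>>CCC/[CH:9]=[N:4]/[CH:1]=[C:5]1/CCC[C:3]1=[CH2:6]`

Read from left to right, both reactions drawn here are of one class: each is a [1,6] shift of hydrogen from a methyl group, cis to the dipole on the far carbon of the vinyl group, to the nitrile carbon of a C-vinyl nitrile ylide, giving a 2-azatriene.

Both the methoxymethyl member and the propyl member share one reacting core. The dipole runs through C9, N4 and C1, with a triple bond drawn between C9 and N4, a positive charge on N4 and a negative charge on C1. C1 is attached to C5, and C5 is double-bonded to C3. These two alkene carbons belong to a carbon ring. That ring is five-membered. C3 carries the methyl carbon C6, and C6 holds the transferred hydrogen H6. In both members H6-C9 forms and H6-C6 breaks. C6-C3 rises to a double bond, C5-C1 rises to a double bond, and C3-C5 drops to a single bond. The one changed group stands directly on C9, the atom that receives H6. Each version of this group is a three-atom chain joined to C9 through a methylene carbon. The middle atom of the chain is an oxygen in the methoxymethyl member and a methylene carbon in the propyl member. Each product carries no formal charges, and a double bond joins N4 to C9, which bears the former H6 and the changed group.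

At 1.0 kcal/mol or less a gap counts as too close to call; no structure is optimised anew for the other kind of energy: geometries and harmonic frequencies are those of B3LYP-D3(BJ)/def2-SVP; the level and the medium stay the same throughout: B3LYP-D3(BJ)/def2-SVP, in the gas phase; the two barriers have the same kind of zero: the reactant at its lowest located minimum; for the free energies every molecule counts as an ideal gas at 1 atm and 298.15 K.

The methoxymethyl member comes to a barrier of 15.3 kcal/mol in electronic energy, the propyl member to one of 14.1 kcal/mol; between the two lies a gap of 1.2 kcal/mol, the propyl member being the lower.

In free energy the calculation gives 14.9 kcal/mol for the methoxymethyl member and 14.0 kcal/mol for the propyl member; at 0.9 kcal/mol apart the two are too close to call.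

The methoxymethyl member's barrier moves by -0.4 kcal/mol from electronic energy to free energy, the propyl member's by -0.1 kcal/mol; the propyl member's barrier less the methoxymethyl member's makes a gap of -1.2 kcal/mol before the change and of -0.9 kcal/mol after, a move of 0.3 kcal/mol.

Among 123 counted pairs that 113 reactions of the class form, barriers move by 0.7 kcal/mol in the median, gaps by 0.3 kcal/mol, each taken without its sign; in eight of ten pairs the gap moves by 0.8 kcal/mol at most; of the 40 pairs with a called gap in electronic energy the order is the same in free energy for 30, the other way round for none and too close to call for 10; this pair is one of those counted.

Should a further pair of this class come up, carry the gap over from electronic energy to free energy unchanged and allow 0.8 kcal/mol, which covers eight cases of ten; against a gap's 0.3 kcal/mol, a barrier's own median move is 0.7 kcal/mol: twice as much or more; the 0.8 kcal/mol comes from the spread of the gaps' moves and says nothing of the error of the harmonic treatment.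

Worked on this pair: a move of 0.3 kcal/mol, within the allowance of 0.8 kcal/mol; the order of the two is called in electronic energy and too close to call in free energy.

How often such an estimate holds was counted on some computed cases of the class; for further cases it may hold less often.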